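Look at what sits around the reacting atoms in this step: `c1(c(c(Cl)n(-c2c(OC[CH:5]=[CH2:9])[c:2]c(c(c2)Cl)Cl)c1)Cl)Cl>>Clc1c(Cl)n(cc1Cl)-c1c2[c:2](c(c(c1)Cl)Cl)[CH2:9][CH:5]CO2`. You see C2, the radical carbon of the benzene ring. One of its ring neighbours bears a chlorine, and the other bears the ether oxygen. From that oxygen a methylene group links to C5, which is double-bonded to the terminal methylene carbon C9. A pyrrole ring with three chlorines stands on the ring carbon next to the oxygen-bearing one.

What has to change? C9-C2 forms, and C9-C5 becomes a single bond. The step is an attack of an aryl radical on an allyl group that makes a six-membered ring.

What would you predict from these structures? The forecaster reasoned that an aryl radical would be very reactive and that the neighbouring chlorine would make this one more electrophilic. That should favour attack on the alkene and keep the barrier low. The main penalty should be geometric, since the short tether would have to bring C9 toward the radical orbital at C2. The large driving force should make the transition state early. The forecaster concluded that the forming C9-C2 bond would remain long, though the tether might compress it slightly.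

How long is the forming bond at the saddle point? The computed structure has C9-C2 measuring 2.33 Å in the transition structure, to set beside a C9-C2 distance of 1.51 Å at the product end. The blind guess of 2.28 Å for C9-C2 at the transition state came out 0.05 Å too short. And the alkene carbons? For them you get a C9-C5 distance of 1.32 Å in the path's first minimum, a C9-C5 distance of 1.34 Å at the transition state and a C9-C5 distance of 1.48 Å at the path's end.

How large is the barrier? One convention comes in here: numbers mean gas-phase electronic energy, measured from the minimum on the reactant side. Behind the energies and coordinates stands OrbMol v2, which is a neural network potential. This step has a barrier of 4.5 kcal/mol. The blind guess of 7.5 kcal/mol for the barrier ended up 3.0 kcal/mol too high. And where does the step finish? The computation shows a reaction energy of -41.9 kcal/mol from the first minimum to the last. The path started from a single initial conformer. The potential was fitted to ωB97M-V in def2-TZVPD.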